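The ring of four reacting atoms in which the bonds change belongs to the saddle point of a rearrangement of a single molecule, drawn here with its labels: `[H]/N=[CH:6]\[CH:4](C)[C:7](C)=[C:8]=C>>[H]/N=[CH:6]\[C:8](=C)/[C:7](C)=[CH:4]/C`. The bonds that change in this step: a carbon-carbon bond forms, a carbon-carbon bond breaks, a carbon-carbon single bond becomes a double bond and a carbon-carbon double bond becomes a single bond; the members of its class, steps that start from one molecule, drawn from two public data sets and recomputed here, share this pattern. In the steps of one class the same bonds change and the same ones share an atom; the members have at most 10 non-hydrogen atoms. The reactant is an open chain with two unsaturated ends joined through C4. At one end stands an imine: C6 carries a hydrogen and is double-bonded to a nitrogen that carries another hydrogen. At the other end stands an allene, in which C7 and C8 share a double bond and C8 shares a further double bond with a terminal methylene carbon. Between these ends, C4 is a saturated carbon bearing a hydrogen and a methyl group, and it is bonded to both C6 and C7; C7 bears a methyl group of its own. In the step, the C6-C4 bond breaks and the C8-C6 bond forms, with C8 the central carbon of the allene. C7-C4 rises to a double bond and C8-C7 drops to a single bond. The product is a diene: C8 bears the imine carbon C6 beside its methylene, and C4 bears its hydrogen and methyl group at the new double bond to C7. In this class one molecule passes through the saddle point; level, geometries and harmonic frequencies: B3LYP-D3(BJ)/def2-SVP, gas phase; both barriers count from the minimum at the reactant end of the path. The energy that vibrations keep at absolute zero, the zero-point energy, differs between starting point and saddle point: that difference is added to the electronic barrier. This step's barrier: 71.9 kcal/mol in electronic energy, 68.6 kcal/mol with zero-point energy; the correction is -3.3 kcal/mol. 812 steps of the class are counted: their median correction is -2.6 kcal/mol, and four of five run from -3.5 kcal/mol to -1.4 kcal/mol; this step's correction lies inside that range. For a further step of the class: its electronic barrier less 2.6 kcal/mol, margin 1.2 kcal/mol: enough in at least four of five counted steps. 71.9 kcal/mol less 2.6 kcal/mol leaves 69.3 kcal/mol; computed: 68.6 kcal/mol; the gap, 0.7 kcal/mol, lies inside the margin.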